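`CC[N:1]=[N+:6]=[N-:5].FC(F)(F)OC[C:7]#[CH:3]>>CC[n:1]1[n:6][n:5][c:7](COC(F)(F)F)[cH:3]1`

`CC[N:1]=[N+:6]=[N-:5].COCC[C:7]#[CH:3]>>CC[n:1]1[n:6][n:5][c:7](CCOC)[cH:3]1`

Read from left to right, both reactions drawn here are of one class: each is a 1,3-dipolar cycloaddition of an azide to an alkyne.

Same in the trifluoromethoxy member and the methoxymethyl member: the azide, ethyl azide, with its ethyl group on N1, N6 in the middle of the nitrogen chain and N5 at the free end. Same too is the reacting end of the partner: each is a terminal alkyne, with hydrogen on C3 and a methylene carbon on C7. Two bonds form, N1-C3 and N5-C7, and these close the ring. Nothing is drawn as broken. C3-C7 starts as the triple bond and ends as a ring bond; N6-N5 stays in the ring as well.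

Now the one change. On that methylene carbon the trifluoromethoxy member carries a trifluoromethoxy group, bound through its oxygen, and the methoxymethyl member carries a methoxymethyl group, bound through its carbon. The changed group sits further off: C7 gains a bond, the methylene carbon next to it gains none, and the changed group hangs on that methylene carbon. Each product is a triazole, a five-membered ring of N1, N6, N5, C7 and C3, with ethyl on N1, hydrogen on C3, and the methylene carbon with its group on C7.

Both levels use one set of geometries, optimised at B3LYP-D3(BJ)/def2-SVP; the two barriers have the same kind of zero: the separated molecules; no lower barrier is named where the two lie within 1.0 kcal/mol; the barriers are given in electronic energy, in the gas phase.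

At M06-2X/def2-TZVP the barrier is 18.9 kcal/mol for the trifluoromethoxy member and 24.3 kcal/mol for the methoxymethyl member; between the two lies a gap of 5.4 kcal/mol, the trifluoromethoxy member being the lower.

At ωB97M-V/def2-TZVP, the trifluoromethoxy member has a barrier of 16.6 kcal/mol and the methoxymethyl member one of 22.0 kcal/mol: the two lie 5.4 kcal/mol apart, and the trifluoromethoxy member has the lower barrier.

The barriers move by -2.3 kcal/mol for the trifluoromethoxy member and by -2.3 kcal/mol for the methoxymethyl member between M06-2X/def2-TZVP and ωB97M-V/def2-TZVP: taken as the methoxymethyl member's barrier less the trifluoromethoxy member's, the gap is +5.4 kcal/mol before the change and after, the same to the tenth.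

With 420 pairs of 327 reactions of this class counted, a gap moves by 0.1 kcal/mol in the median where a barrier moves by 2.6 kcal/mol (sizes alone), and by 0.3 kcal/mol or less in eight pairs of ten; the order that is called at M06-2X/def2-TZVP, in 229 pairs, stands at ωB97M-V/def2-TZVP in 217, is turned round in none and is too close to call in 12; this pair is one of those counted.

When a further pair of the class is taken up, carry the gap over from M06-2X/def2-TZVP to ωB97M-V/def2-TZVP unchanged and allow 0.3 kcal/mol, which covers eight cases of ten; the barriers themselves move at least twice as far: 2.6 kcal/mol in the median against 0.1 kcal/mol; the 0.3 kcal/mol comes from the spread of the gaps' moves and says nothing of the error of either level.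

This pair's gap moves by 0.0 kcal/mol, within the allowance of 0.3 kcal/mol; the order of the two holds, with the trifluoromethoxy member the lower at M06-2X/def2-TZVP as at ωB97M-V/def2-TZVP.

How often such an estimate holds was counted on some computed cases of the class; for further cases it may hold less often.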